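I need one bond made and one bond broken in `C[Si](C)(C)[C@@H:9]([CH2:8][CH:4]=[CH2:1])[C:7](Cl)=[CH2:6]>>C[Si](C)(C)/[CH:9]=[C:7](\Cl)[CH2:6][CH2:1][CH:4]=[CH2:8]`: C1-C6 forms and C8-C9 breaks.

I check the atoms. C9 carries the trimethylsilyl group and is bonded to C8 and to C7. C7 carries the chlorine and has its double bond to C6. C8 is bonded to C4, and C4 has its double bond to C1. So the chain runs C1, C4, C8, C9, C7, C6, and its two ends are the atoms of the new bond. The double bonds have to move as well. C4-C8 rises to a double bond, and C9-C7 rises to a double bond. C1-C4 drops to a single bond, and C7-C6 drops to a single bond. C9 and C7 keep their groups, so the silicon group and the chlorine end up on the new double bond of the product.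

As drawn, from left to right, this step is a Cope rearrangement.

I fix the geometry next. The saddle point and the minima on both sides were optimised at B3LYP-D3(BJ)/def2-SVP. At the saddle point the reacting atoms form a ring of six atoms, and that ring is a boat. Every other level here is a single point on those structures.

Now the open questions. What does each other level do to the barrier? How high is the barrier at each level? And what separates reactant and product at each level?

Unless something else is named, barriers are counted from the reactant at its lowest located minimum and given in electronic energy, in the gas phase, at B3LYP-D3(BJ)/def2-SVP.

I start with M06-2X/6-31G(d). From B3LYP-D3(BJ)/def2-SVP to M06-2X/6-31G(d)//B3LYP-D3(BJ)/def2-SVP the barrier, counted from the reactant at its lowest located minimum, rises by 5.3 kcal/mol; both barriers are in electronic energy in the gas phase. Same functional next, with another basis set. From B3LYP-D3(BJ)/def2-SVP to M06-2X/6-311+G(d,p)//B3LYP-D3(BJ)/def2-SVP the barrier, counted from the reactant at its lowest located minimum, rises by 4.6 kcal/mol; both barriers are in electronic energy in the gas phase. Then I return to the basis set of the optimisation and take another functional. From B3LYP-D3(BJ)/def2-SVP to ωB97X-D/def2-SVP//B3LYP-D3(BJ)/def2-SVP the barrier, counted from the reactant at its lowest located minimum, rises by 8.0 kcal/mol; both barriers are in electronic energy in the gas phase.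

That settles the shifts. Now the barriers, in the same order, with the level of the optimisation at the head. For that level, the calculation gives a barrier of 35.4 kcal/mol above the reactant at its lowest located minimum, in electronic energy at B3LYP-D3(BJ)/def2-SVP in the gas phase. Next stands a barrier of 40.7 kcal/mol above the reactant at its lowest located minimum, in electronic energy at M06-2X/6-31G(d)//B3LYP-D3(BJ)/def2-SVP in the gas phase. Then comes a barrier of 40.0 kcal/mol above the reactant at its lowest located minimum, in electronic energy at M06-2X/6-311+G(d,p)//B3LYP-D3(BJ)/def2-SVP in the gas phase. The fourth entry is a barrier of 43.4 kcal/mol above the reactant at its lowest located minimum, in electronic energy at ωB97X-D/def2-SVP//B3LYP-D3(BJ)/def2-SVP in the gas phase.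

One question remains, and I keep the same order for it. The level of the optimisation has a reaction energy of -2.9 kcal/mol between the reactant and the product, each at its lowest located minimum, in electronic energy at B3LYP-D3(BJ)/def2-SVP in the gas phase. Next stands a reaction energy of -2.4 kcal/mol between the reactant and the product, each at its lowest located minimum, in electronic energy at M06-2X/6-31G(d)//B3LYP-D3(BJ)/def2-SVP in the gas phase. Then comes a reaction energy of -2.0 kcal/mol between the reactant and the product, each at its lowest located minimum, in electronic energy at M06-2X/6-311+G(d,p)//B3LYP-D3(BJ)/def2-SVP in the gas phase. The fourth entry is a reaction energy of -2.7 kcal/mol between the reactant and the product, each at its lowest located minimum, in electronic energy at ωB97X-D/def2-SVP//B3LYP-D3(BJ)/def2-SVP in the gas phase.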